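The frontier orbital energies of the two reactants make a good place to begin. Partner A is `[N-:2]=[N+:5]=[O:3]`, which bears N2, O3 and N5, and partner B is `[CH2:9]=[C:8](C)C(=O)C(F)(F)F`, which bears C8 and C9. The step as drawn is `[N-:2]=[N+:5]=[O:3].C[C:8](C(=O)C(F)(F)F)=[CH2:9]>>C[C@@:8]1(C(=O)C(F)(F)F)[O:3][N:5]=[N:2][CH2:9]1`. As drawn, from left to right, this step is a 1,3-dipolar cycloaddition of nitrous oxide to an alkene. In the calculation, partner A has the HOMO of partner A at -9.4 eV at B3LYP-D3(BJ)/def2-SVP and the LUMO of partner A at -0.5 eV at B3LYP-D3(BJ)/def2-SVP. Partner B, for its part, has the HOMO of partner B at -7.8 eV at B3LYP-D3(BJ)/def2-SVP and the LUMO of partner B at -2.4 eV at B3LYP-D3(BJ)/def2-SVP. Which pairing of an occupied with an empty orbital lies closer? The gap from the HOMO of partner A to the LUMO of partner B at B3LYP-D3(BJ)/def2-SVP, 6.9 eV, is smaller than the gap from the HOMO of partner B to the LUMO of partner A at B3LYP-D3(BJ)/def2-SVP, 7.3 eV.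

Now the drawing itself. Two bonds form, O3-C8 and N2-C9, and they close a five-membered ring of O3, N5, N2, C9 and C8. O3-N5 drops to a single bond, and so does C8-C9. C8 bears a methyl group and a carbonyl group that carries the trifluoromethyl group, while C9 is a methylene end. The two new bonds therefore close on atoms with very different neighbours. Do they form in a single event, and which of them has come further at the saddle point? By bond order is meant the Wiberg bond order in the IAO basis, by charge the IAO charge, at B3LYP-D3(BJ)/def2-SVP.

The optimised saddle point has O3-C8 at 2.16 Å and N2-C9 at 1.88 Å at the transition state. The product carries O3-C8 at 1.45 Å at the product end of the path and N2-C9 at 1.47 Å. Turning to the bond orders, the bond order of N2-C9 at the transition state, 0.51, is larger than that of O3-C8, 0.28. O3-C8 stands at 30% of its change in bond order at the transition state, and N2-C9 stands at 52% of its change in bond order. Along the path N2-C9 changes before O3-C8. The path has a single stage, and the transition state is central.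

In which direction has charge moved by this point? Partner A has taken up 0.11 e of charge at the transition state, and partner B has given up 0.11 e of charge at the transition state.

How high is the step? Unless something else is named, an energy here is an electronic energy at ωB97X-D/def2-SVP on geometries from B3LYP-D3(BJ)/def2-SVP in the gas phase and a barrier is counted from the separated molecules. The calculation arrives at a 27.4 kcal/mol barrier above the separated molecules, in electronic energy at ωB97X-D/def2-SVP//B3LYP-D3(BJ)/def2-SVP in the gas phase. What does it cost to bend each partner into shape? The electronic distortion energy of partner A at B3LYP-D3(BJ)/def2-SVP in the gas phase, 34.1 kcal/mol, is larger than that of partner B, 9.5 kcal/mol. On the same footing, the 34.1 kcal/mol of electronic energy to distort partner A, the 9.5 kcal/mol of electronic energy to distort partner B and the electronic interaction energy of -20.7 kcal/mol between them add up to the barrier of 22.9 kcal/mol in electronic energy above the separated molecules at B3LYP-D3(BJ)/def2-SVP in the gas phase. And where does the step end? The ring closes with a reaction energy of -7.1 kcal/mol between the separate, relaxed molecules of the two sides, in electronic energy at ωB97X-D/def2-SVP//B3LYP-D3(BJ)/def2-SVP in the gas phase.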